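`COC(=O)[C:11]1=[C:7](C)[C@@H:9]2[CH:2]=[CH:3][C@H:4]1[CH2:6][CH2:8]2`

The ester group stands on C11 and the methyl group on C7, the two ends of a double bond, with C11 bonded to C4 and C7 bonded to C9 in the reaction `COC(=O)[C:11]1=[C:7](C)[C@@H:9]2[CH:2]=[CH:3][C@H:4]1[CH2:6][CH2:8]2>>COC(=O)[c:11]1[c:7](C)[cH:9][cH:2][cH:3][cH:4]1.[CH2:6]=[CH2:8]`. The step drawn here, read from left to right, is a retro-Diels-Alder loss of an alkene from a bicyclooctadiene to an arene. In the reactant, C9 and C4 are bridgehead carbons that carry one hydrogen each. Three bridges link them: C7 and C11, then C2 and C3, each of which bears one hydrogen, and the methylene carbons C8 and C6. The two bonds that break are C9-C8 and C4-C6, one at each bridgehead. The methylene carbons leave as ethene, `[CH2:6]=[CH2:8]`, in which C6-C8 rises to a double bond. The other six carbons of the bicycle form the benzene ring of the ester `COC(=O)[c:11]1[cH:4][cH:3][cH:2][cH:9][c:7]1C`, where C7 with its methyl group neighbours C11 with the ester group. Of the six ring bonds, C7-C11 and C3-C2 are drawn double in the reactant, while C9-C7, C9-C2, C11-C4 and C4-C3 are drawn single there. Barriers are heights above the reactant at its lowest located minimum; every barrier here is an electronic energy at B3LYP-D3(BJ)/def2-SVP; a solvent model enters by single points alone, on the geometries optimised in the gas phase. This step has a barrier of 30.5 kcal/mol in the gas phase and one of 30.3 kcal/mol in a conductor-like polarizable continuum model of toluene: the change of medium shifts the barrier by -0.2 kcal/mol. With 158 steps of this class counted, the same change of medium shifts the barrier by -0.4 kcal/mol in the median, and by -0.6 kcal/mol to -0.1 kcal/mol in eight of ten; this step, itself counted, lies within that span. With a further step of the class in view, take 0.4 kcal/mol off the value in the gas phase, and the result estimates that step's barrier in the conductor-like model of toluene, the margin being 0.3 kcal/mol (so far does the span reach from its median); that margin is on the change of medium alone; the margin of this class is larger than half of its median shift (0.3 kcal/mol against 0.4 kcal/mol): in eight of ten counted steps the barrier shifts the same way, by -0.6 kcal/mol at one end and -0.1 kcal/mol at the other. Worked through for this step, 30.5 kcal/mol less 0.4 kcal/mol equals 30.1 kcal/mol, beside 30.3 kcal/mol computed in the conductor-like model of toluene; the gap, 0.2 kcal/mol, lies inside the margin; the barrier in the gas phase, left as it is, lies just as far from the value computed in the conductor-like model of toluene, 0.2 kcal/mol.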